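`O=[C:1]=[C:7](F)F.CC(C)(C)[C:2]#[C:6]C`

Both reactions join `O=C=C(F)F` to an alkyne that has a methyl group on C6. The two steps as drawn are `O=[C:1]=[C:7](F)F.CC(C)(C)[C:2]#[C:6]C>>CC(C)(C)[C:2]1=[C:6](C)[C:7](F)(F)[C:1]1=O` and `O=[C:1]=[C:7](F)F.C[C:6]#[C:2]C#N>>C[C:6]1=[C:2](C#N)[C:1](=O)[C:7]1(F)F`. In each, C7-C6 and C1-C2 form, and each product holds a four-membered ring.

One thing differs: the group on C2, a tert-butyl group in `C[C:6]#[C:2]C(C)(C)C` and a cyano group in `C[C:6]#[C:2]C#N`. The group therefore sits directly on an atom that gains a bond, and the methyl group on C6 stays where it is at the other end of the triple bond.

What has to be known? Does this one group alter the barrier, and by how much? Does its effect stay at C1-C2, or does it reach C7-C6 as well? Where does charge sit as the partners bond?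

The barrier comes before anything else. Unless something else is named, barriers are counted from the complex of the two partners and given in electronic energy, in the gas phase, at ωB97M-V/def2-TZVP//B3LYP-D3(BJ)/def2-SVP. Setting the two members side by side, from the cyano member to the tert-butyl member the barrier in electronic energy above the complex of the two partners at ωB97M-V/def2-TZVP//B3LYP-D3(BJ)/def2-SVP in the gas phase goes down by 10.2 kcal/mol, from 16.1 kcal/mol to 5.9 kcal/mol.

A barrier leaves open what the atoms are doing at the top of the climb, and each transition state has to be examined bond by bond. Charges are IAO charges and bond orders are Wiberg bond orders in the IAO basis, at B3LYP-D3(BJ)/def2-SVP.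

The group stands on C2. The bond to inspect next is C1-C2. How far has it come in each member? In the calculation, the share of its change in bond order that C1-C2 has made at the transition state of the cyano member, 38%, is larger than that at the transition state of the tert-butyl member, 31%.

C7-C6 joins the other end of the alkyne, the atom holding the methyl group. Has that bond moved as well? Here the share of its change in bond order that C7-C6 has made at the transition state of the cyano member, 13%, is larger than that at the transition state of the tert-butyl member, 6%.

Within each member, which bond stands further along? At the transition state of the cyano member, C1-C2 is further along than C7-C6, and C1-C2 is further along than C7-C6 at the transition state of the tert-butyl member.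

Where on the path do these saddle points lie? The transition state is early in both members. And where does the step end? The reaction energy in electronic energy between the minima at the two ends of the path at ωB97M-V/def2-TZVP//B3LYP-D3(BJ)/def2-SVP in the gas phase for the cyano member, -68.0 kcal/mol, is higher than that for the tert-butyl member, -71.9 kcal/mol.

Bond progress leaves the charges open, and a sceptic looks at each reacting carbon in turn. C2 carries the group, and the computed charges there are plain: the charge on C2 at the transition state of the cyano member, -0.08 e, is more negative than that at the transition state of the tert-butyl member, 0.00 e. At C1, the atom bonding to it, the charge on C1 at the transition state of the cyano member, 0.27 e, and that at the transition state of the tert-butyl member, 0.26 e, are about the same. On C6, at the other end of the triple bond, the charge on C6 at the transition state of the tert-butyl member, 0.05 e, is more negative than that at the transition state of the cyano member, 0.13 e.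

Does the charge on C6 go along with the barrier in this pair?

In this pair the lower barrier in electronic energy above the complex of the two partners at ωB97M-V/def2-TZVP//B3LYP-D3(BJ)/def2-SVP in the gas phase goes with the less positive charge on C6 at the transition state.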